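I start at the reactant end of the path, with the two partners as drawn. Here is the step: `Fc1ccccc1[C:3]#[N+:4][S-:2].C1CC1[C:9]#[CH:5]>>Fc1ccccc1-[c:3]1[n:4][s:2][c:9](C2CC2)[cH:5]1`. The step drawn here, read from left to right, is a 1,3-dipolar cycloaddition of a nitrile sulfide to an alkyne.

First the left partner. A benzene ring carries fluorine on one carbon and C3 on the neighbouring carbon. C3 is triple-bonded to N4. N4 carries a formal plus charge. N4 is also bonded to S2, and S2 carries a formal minus charge. That gives me a chain of three atoms, C3, N4 and S2, with C3 and S2 at its two ends.

Now the right partner. It has a carbon-carbon triple bond, C5-C9. C5 bears a hydrogen. C9 bears a cyclopropyl group.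

Now the product. I walk round its new ring: C3, N4, S2, C9, C5, and back to C3. That is a five-membered ring. The fluorinated benzene ring stays on C3, the cyclopropyl group stays on C9, and the hydrogen stays on C5.

Two bonds form: C3-C5 and S2-C9. C3-N4 and C5-C9 are triple bonds on the left and ring bonds on the right. I commit to following C3-C5 and S2-C9 along the path. The rest is open, so I put it as questions.

Now I need my terms. Unless something else is named, an energy here is an electronic energy at B3LYP-D3(BJ)/def2-SVP in the gas phase, and a barrier is counted from the complex of the two partners. By bond order is meant the Wiberg bond order in the IAO basis.

Where does the transition state lie? The transition state comes at 20% of the stretch of the path in which the bonds change. Judged by how far the bond changes have come, the transition state is early.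

How high does that transition state stand? The calculation gives a 16.2 kcal/mol barrier in electronic energy above the complex of the two partners at B3LYP-D3(BJ)/def2-SVP in the gas phase, and right beside it stands an 18.8 kcal/mol barrier in electronic energy above the complex of the two partners at ωB97M-V/def2-TZVP//B3LYP-D3(BJ)/def2-SVP in the gas phase. The path has a single stage.

What do C3-C5 and S2-C9 look like at a point on the path? 24% into the stretch of the path in which the bonds change, the electronic energy at B3LYP-D3(BJ)/def2-SVP in the gas phase stands at 15.8 kcal/mol above the complex of the two partners; C3-C5 is 2.17 Å long (bond order 0.33), S2-C9 is 2.81 Å long (0.24).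

What do C3-C5 and S2-C9 look like at a second point? 74% into that stretch the energy stands at -33.2 kcal/mol; C3-C5 is 1.51 Å long (bond order 1.08), S2-C9 is 2.23 Å long (0.87).

At 74% of that stretch the path is not yet at its end: the energy there lies 35.7 kcal/mol above the minimum at the product end of the path. For the whole step the calculation gives a -68.9 kcal/mol reaction energy in electronic energy between the minima at the two ends of the path at B3LYP-D3(BJ)/def2-SVP in the gas phase. B3LYP-D3(BJ)/def2-SVP puts this step's reaction energy too high: on the same geometries ωB97M-V/def2-TZVP gives -77.7 kcal/mol.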